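Groups first, read straight off the drawing, atoms labelled: `CCO[C:9](=O)[CH-:5][N+:7](C)(C)[CH2:6][CH:3]=[CH2:2]>>CCO[C:9](=O)[C@H:5]([CH2:2][CH:3]=[CH2:6])[N:7](C)C`. The step drawn here, read from left to right, is a [2,3]-sigmatropic rearrangement of an allylic sulfonium or ammonium ylide.

Note to self: this is one molecule holding both formal charges. C5 carries the formal negative charge and one hydrogen, and it is bonded to C9, the carbonyl carbon of the ethyl ester group, and to N7. N7 carries the formal positive charge and has four carbon substituents: C5, two methyl groups and C6. C6 is the methylene end of an allyl group, joined by a single bond to C3. C3 is joined by a double bond to C2, the terminal methylene. So C5 and C2, the two carbons that end up bonded, are linked in the reactant by the chain through N7, C6 and C3.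

Now the changes as drawn. One bond forms and one breaks: C2-C5 is the new bond, and C6-N7 breaks. Within the allyl unit, C2-C3 drops to a single bond and C3-C6 rises to a double bond. The ethyl ester group and the two methyl groups appear on both sides of the arrow.

The product, `[CH2:6]=[CH:3][CH2:2][C@@H:5]([C:9](=O)OCC)[N:7](C)C`, has no formal charges. C5 now bears its hydrogen, the ester group, the neutral dimethylamino nitrogen N7 and the new allyl chain through C2, and it is drawn with a defined configuration. C6 is now the terminal methylene.

On geometries from B3LYP-D3(BJ)/def2-SVP throughout: electronic energies in the gas phase, with barriers from the reactant at its lowest located minimum. This step's barrier reads 14.3 kcal/mol at M06-2X/def2-TZVP and 14.8 kcal/mol at ωB97M-V/def2-TZVP, a move by +0.5 kcal/mol. That move has a median of +1.0 kcal/mol in its class (31 steps computed alike) and runs from +0.5 kcal/mol to +1.5 kcal/mol in eight of ten: this step lies at the lower edge of that span. A next step of this class computed alike: its barrier at M06-2X/def2-TZVP plus the class's median, give or take 0.5 kcal/mol, is what to expect at ωB97M-V/def2-TZVP: it held in eight of ten or more of these steps. On this step itself 14.3 kcal/mol with the median added gives 15.3 kcal/mol, 0.5 kcal/mol from the 14.8 kcal/mol at ωB97M-V/def2-TZVP: within that allowance; with nothing added the two barriers lie 0.5 kcal/mol apart; this step is itself among the 31 steps counted.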